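`[cH:10]1[cH:4][n:5][n:6][cH:3][n:8]1.CC(C)C[CH:2]=[CH2:11]`

Which bonds are made and broken at C4, C2, C3 and C11 in `[cH:10]1[cH:4][n:5][n:6][cH:3][n:8]1.CC(C)C[CH:2]=[CH2:11]>>CC(C)C[C@@H:2]1[C@H:4]2[CH:10]=[N:8][C@H:3]([N:6]=[N:5]2)[CH2:11]1`?

As drawn, from left to right, this step is a Diels-Alder reaction of an azine with an alkene.

Two bonds have to be made, C4-C2 and C3-C11, and none breaks outright as drawn. The left side holds two molecules. One is the azine, a six-membered ring running C10, C4, N5, N6, C3, N8: three carbons and three nitrogens, each carbon bearing one hydrogen. C3 stands between N6 and N8, and C4 stands between N5 and C10. The other is the alkene, with its double bond between C2 and C11: C11 is a methylene end, and C2 bears one hydrogen and an isobutyl group. The right side holds one molecule, a bicyclic adduct with C4 and C3 as its bridgeheads. Three two-atom bridges link them: C2-C11, C10-N8 and N5-N6. C2-C11 drops to a single bond. N5-N6 rises to a double bond, and C10-N8 rises to a double bond. C4-N5, N6-C3, C10-C4 and C3-N8 each drop to a single bond. C2, C3 and C4 are stereocentres in the product as drawn.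

The comparison is of electronic energies in the gas phase; one set of geometries, optimised at B3LYP-D3(BJ)/def2-SVP, serves both levels; a reaction energy is the difference between the separate, relaxed molecules of the two sides. At M06-2X/def2-TZVP this step's reaction energy is -17.0 kcal/mol; at ωB97M-V/def2-TZVP it is -19.5 kcal/mol; that is a shift of -2.5 kcal/mol. For this class (586 counted steps), shifts run from -3.7 kcal/mol to -2.6 kcal/mol in eight cases of ten, with a median of -3.1 kcal/mol; among those counted, this step lies over that span. For a further step in this class, its reaction energy at M06-2X/def2-TZVP less 3.1 kcal/mol stands for the one at ωB97M-V/def2-TZVP, with a margin of 0.6 kcal/mol, that span's farthest reach from its median; the margin tells how well the one level can stand in for the other in this class, not how accurate either is. Applied to this step, the rule turns -17.0 kcal/mol into -20.1 kcal/mol (less 3.1 kcal/mol); the value computed at ωB97M-V/def2-TZVP is -19.5 kcal/mol; the two values lie 0.6 kcal/mol apart, inside the margin; since the margin is the span's longer side, a step beyond the end nearer the median can still lie inside it.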